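`[N-:4]=[N+:6]=[O:9].Clc1cccc(C[C:1]#[CH:5])c1`

The ring in which the bonds change has five atoms, N4, N6, O9, C5 and C1, and they can be picked out of the step as drawn: `[N-:4]=[N+:6]=[O:9].Clc1cccc(C[C:1]#[CH:5])c1>>Clc1cccc(C[c:1]2[n:4][n:6][o:9][cH:5]2)c1`. The step drawn here, read from left to right, is a 1,3-dipolar cycloaddition of nitrous oxide to an alkyne. On the left, the three-atom partner is a chain with N6 in the middle, formally positive, and N4 at one end, formally negative, with O9 at the other end. In the second partner, C1 and C5 are joined by a triple bond. C5 is the terminal carbon and carries the hydrogen, while C1 carries the methylene link to the chlorinated benzene ring. That benzene ring stands outside the five reacting atoms. Two bonds form in this step, O9-C5 and N4-C1, and each end of the chain finds its own alkyne carbon.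

How high is the saddle point between these structures? From which point is that height counted? And how far does the number move when the same structures are taken to other levels?

Here the level is ωB97M-V/def2-TZVP//B3LYP-D3(BJ)/def2-SVP in the gas phase, energies are told in electronic energy and a barrier is measured from the separated molecules, save where something else is named. For this saddle point the calculation gives a 28.9 kcal/mol barrier at ωB97M-V/def2-TZVP//B3LYP-D3(BJ)/def2-SVP in the gas phase, in electronic energy, above the separated molecules. The two partners also form a complex, and this minimum at the reactant end of the path is a starting point of its own. From there the same saddle point has a 32.4 kcal/mol barrier at ωB97M-V/def2-TZVP//B3LYP-D3(BJ)/def2-SVP in the gas phase, in electronic energy, above the complex of the two partners. The distance between the two zeros can also be read at the level of the geometry itself: counted from the complex of the two partners the barrier in electronic energy at B3LYP-D3(BJ)/def2-SVP in the gas phase is 4.8 kcal/mol higher than counted from the separated molecules. The depth of the complex is no sharp number here: in a double-zeta basis close partners borrow each other's basis functions, and that lowers both the complex and the transition state by a few kcal/mol against the separated molecules.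

The next question concerns the method applied to one fixed set of geometries. One set of structures, the saddle point and the minima on both sides as optimised at B3LYP-D3(BJ)/def2-SVP, gives a barrier in electronic energy above the separated molecules in the gas phase of 23.6 kcal/mol at B3LYP-D3(BJ)/def2-SVP, 27.5 kcal/mol at M06-2X/6-31G(d), 24.1 kcal/mol at PBE0-D3(BJ)/def2-SVP, 26.4 kcal/mol at PBE0-D3(BJ)/def2-TZVP and 28.9 kcal/mol at ωB97M-V/def2-TZVP. How far does each level move the number away from the level of the geometry? The first comparison keeps the basis set of the geometry and changes the functional: set against B3LYP-D3(BJ)/def2-SVP, PBE0-D3(BJ)/def2-SVP//B3LYP-D3(BJ)/def2-SVP moves the barrier, counted from the separated molecules, by 0.5 kcal/mol: the two values count as about the same; both barriers are in electronic energy in the gas phase. Next comes the same functional with its other basis set: set against B3LYP-D3(BJ)/def2-SVP, PBE0-D3(BJ)/def2-TZVP//B3LYP-D3(BJ)/def2-SVP raises the barrier, counted from the separated molecules, by 2.8 kcal/mol; both barriers are in electronic energy in the gas phase. One further level stands beside these two: set against B3LYP-D3(BJ)/def2-SVP, M06-2X/6-31G(d)//B3LYP-D3(BJ)/def2-SVP raises the barrier, counted from the separated molecules, by 3.9 kcal/mol; both barriers are in electronic energy in the gas phase.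

There remains the question of where the step leads. It ends in `Clc1cccc(C[c:1]2[cH:5][o:9][n:6][n:4]2)c1`, with O9-C5 and N4-C1 both in the new ring. The step shows a -40.3 kcal/mol reaction energy at B3LYP-D3(BJ)/def2-SVP in the gas phase, in electronic energy, between the minima at the two ends of the path. The path ends with a -42.2 kcal/mol reaction energy at ωB97M-V/def2-TZVP//B3LYP-D3(BJ)/def2-SVP in the gas phase, in electronic energy, between the minima at the two ends of the path.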